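Which bonds have to be made, and which have to change, in `C=[C:7]=[O:4].C[C:6](Cl)=[C:1]=O>>C=[C:7]1[O:4][C:1](=O)[C@:6]1(C)Cl`? As drawn, from left to right, this step is a [2+2] cycloaddition of two ketenes to a 4-alkylidene beta-lactone (the diketene type). Two bonds form, C6-C7 and C1-O4, and none breaks. Two other bonds change as well: C6-C1 drops to a single bond, and C7-O4 drops to a single bond. That gives you all four changes, so what does each molecule bring to them?

Start with the unsubstituted ketene, `C=[C:7]=[O:4]`. Its central carbon is C7, doubly bonded on one side to a methylene carbon and on the other to the terminal oxygen O4. Now take the substituted ketene, `C[C:6](Cl)=[C:1]=O`. Its central carbon is C1, doubly bonded to C6 and to an oxygen that carries no label. C6 is the end carbon of that chain, and it bears a methyl group and a chlorine atom.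

Where do the new links run? Look at the pairs: C7, a central carbon, is joined to C6, an end carbon, while O4 is joined to C1, a central carbon. The methylene carbon on C7 and the unlabelled oxygen on C1 stay doubly bonded to those atoms as drawn.

What is new in `C=[C:7]1[O:4][C:1](=O)[C@:6]1(C)Cl`? It has a four-membered ring made of C6, C7, O4 and C1, with O4 as its one oxygen. C7 now bears an exocyclic methylene group, C1 bears a carbonyl oxygen, and C6 is a stereocentre carrying its methyl group and its chlorine atom.

Barriers from the separated molecules, in electronic energy, in the gas phase, on geometries optimised at B3LYP-D3(BJ)/def2-SVP. From B3LYP-D3(BJ)/def2-SVP to ωB97M-V/def2-TZVP this step's barrier goes from 16.8 kcal/mol to 19.3 kcal/mol: by +2.5 kcal/mol. Over 266 steps of the class, computed alike, that change has a median of +2.4 kcal/mol; its middle eight tenths run from +0.7 kcal/mol to +3.4 kcal/mol: this step lies inside that span. Add the class's median to a barrier at B3LYP-D3(BJ)/def2-SVP: in eight of ten or more of these steps the sum lay within 1.7 kcal/mol of the barrier at ωB97M-V/def2-TZVP; on a next step of the class allow for as much. This step's own sum, 19.2 kcal/mol, misses its barrier at ωB97M-V/def2-TZVP by 0.1 kcal/mol: within the allowance.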